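`[H]/N=C1/C[O:2][CH2:8][O:3]1`

H8a-H8b to be made, C8-H8a and C8-H8b to be broken: what does the step `[H]/N=C1/C[O:2][CH2:8][O:3]1>>[H][H].[H]/N=C1/C[O+:2]=[C-:8][O:3]1` involve, and what barrier stands before it? In this step a hydrogen-hydrogen bond forms, two carbon-hydrogen bonds break and a carbon-oxygen single bond becomes a double bond; the steps of its class, steps that start from one molecule, taken from two public data sets and computed anew, all share this pattern of bonds between the same elements. For the class it counts which bonds change and which of them share an atom, nothing else in the molecule; no member has more than 8 non-hydrogen atoms. The one reactant, `[H]/N=C1/C[O:2][CH2:8][O:3]1`, is a five-membered ring of three carbons and two oxygens, O2 and O3. C8 is the methylene carbon between those two oxygens, and it bears H8a and H8b. Beyond O2 the ring continues to a second methylene carbon. Beyond O3 it continues to the third ring carbon, which is joined to that methylene and carries an exocyclic double bond to a nitrogen with one hydrogen. As drawn, O2 and O3 each hold two single bonds and no charge, and C8 holds four single bonds. H8a and H8b stand on the same atom, C8, and they end up bonded to each other in one product, the hydrogen molecule `[H][H]`. At the saddle point three of the five named atoms form a ring, made up of C8, H8a and H8b, with O2 and O3 outside it. The other product is `[H]/N=C1/C[O+:2]=[C-:8][O:3]1`. In it O2-C8 rises to a double bond. O2 carries a formal positive charge, and C8, now bearing no hydrogen, carries a formal negative charge. In this class one molecule passes through the saddle point; level, geometries and harmonic frequencies: B3LYP-D3(BJ)/def2-SVP; an ideal gas, 298.15 K, 1 atm; barriers count from the minimum at the reactant end of the path. Three terms lead from the electronic barrier to the free energy of activation: zero-point energy, thermal enthalpy, and minus the temperature times the entropy, each as a change. This step's barrier goes from 82.7 kcal/mol in electronic energy to 76.4 kcal/mol in free energy: by -6.3 kcal/mol. -0.1 kcal/mol is the entropy term by itself: translation and nearly all rotation of the single molecule carry through to the saddle point unchanged. Over 64 counted steps of the class: a median correction of -6.5 kcal/mol, -7.2 kcal/mol to -6.1 kcal/mol for four in five; this step's correction lies inside that range. On a further step of the class take 6.5 kcal/mol off the electronic barrier and keep a margin of 0.7 kcal/mol: that held in at least four of five counted steps. Checked on this step itself: 76.2 kcal/mol from the rule, 76.4 kcal/mol from the calculation, a distance of 0.2 kcal/mol, inside the margin.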